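At the reactant end of the path the carbon chain is whole. The reaction as drawn is `O[CH2:4][CH:2](O)[CH2:7][OH:1]>>[O:1]=[CH2:7].[H][H].O/[CH:4]=[CH:2]\O`. Reading the labels along the reactant, C4 carries a hydroxyl group and H4, C2 carries a hydroxyl group and is bonded to both C4 and C7, and C7 carries O1, which in turn carries H1. One molecule stands on the left and three on the right. Comparing the two sides, C2-C7 breaks, C4-H4 breaks and O1-H1 breaks, while H4-H1 forms as the one new bond of the step. C4-C2 and C7-O1 each rise to a double bond. C7 and O1 end up as one fragment, C4 and C2 stay joined and keep their hydroxyl groups, and H4 and H1 leave as a pair.

At the transition state the reacting atoms form a ring of six atoms. Walking round it gives H4, C4, C2, C7, O1, H1 and back to H4, and each of its six links is one of the bonds just named. Several questions are open. Where along the path does the transition state lie? How high is the barrier? Do the bonds change together or one after the other?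

Throughout, barriers are counted from the minimum at the reactant end of the path; unless something else is named they are given in electronic energy, in the gas phase, at B3LYP-D3(BJ)/def2-SVP. Likewise, bond orders are Wiberg bond orders in the IAO basis.

On the climb, the things to look at are the distance between H4 and H1 and the three bonds that break. In the calculation, at 25% of the stretch of the path in which the bonds change the electronic energy at B3LYP-D3(BJ)/def2-SVP in the gas phase is 54.7 kcal/mol above the minimum at the reactant end of the path, with H4-H1 at 1.31 Å (bond order 0.08), C4-H4 at 1.28 Å (0.81), C2-C7 at 2.07 Å (0.75), O1-H1 at 1.01 Å (0.77).

Next in view is the saddle point itself, and its place on the path. The transition state comes at 49% of the stretch of the path in which the bonds change. The saddle point carries an 80.2 kcal/mol barrier in electronic energy above the minimum at the reactant end of the path at B3LYP-D3(BJ)/def2-SVP in the gas phase. Beside it stands a 92.0 kcal/mol barrier in electronic energy above the minimum at the reactant end of the path at ωB97M-V/def2-TZVP//B3LYP-D3(BJ)/def2-SVP in the gas phase. Judged by how far the bond changes have come, the transition state is late.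

How do the bonds stand to one another along the stretch? They can be taken one by one, the bonds that break and then the one that forms. C4-H4 is half changed at 40% of the stretch of the path in which the bonds change, and C2-C7 is half changed at 42% of that stretch. O1-H1 is half changed at 43% of that stretch, and H4-H1 is half changed at 46% of that stretch. One comparison at the saddle point concerns the carbon-carbon bond that breaks and the new bond between the two hydrogens. C2-C7 and H4-H1 are about equally far along at the transition state. Along the path the bonds change in one stage.

The same four distances come back into view at a point past the saddle point. There, at 51% of the stretch of the path in which the bonds change the electronic energy at B3LYP-D3(BJ)/def2-SVP in the gas phase is 80.0 kcal/mol above the minimum at the reactant end of the path, with H4-H1 at 0.88 Å (bond order 0.60), C4-H4 at 1.67 Å (0.25), C2-C7 at 2.17 Å (0.36), O1-H1 at 1.38 Å (0.29). The point at 51% of that stretch is not the path's end: its energy stands 41.3 kcal/mol above the minimum at the product end of the path. The calculation gives a reaction energy of 38.7 kcal/mol in electronic energy between the minima at the two ends of the path at B3LYP-D3(BJ)/def2-SVP in the gas phase.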